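Study notes, one step, one molecule. Start at the reactant end, where every bond is still as drawn: `C[C:10]1=[C:1](c2ccccc2)[C@@:8]2(F)[C:9](=O)[O:11][C@@H:3]1[CH:7]=[CH:2]2`. This is a bicyclic compound with two bridgeheads, C8 and C3. C8 carries the fluorine and C3 carries a hydrogen. Three bridges run between them. One is C1 and C10, joined by a double bond, with the phenyl ring on C1 and the methyl group on C10. Another is C2 and C7, also joined by a double bond. The third is made of C9 and O11: C9 is a carbonyl carbon bonded to C8, and O11 is the ring oxygen that links C9 to C3. Worth checking which end goes where: C1 and C2 are bonded to C8, while C10 and C7 are bonded to C3.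

Now the whole step as drawn: `C[C:10]1=[C:1](c2ccccc2)[C@@:8]2(F)[C:9](=O)[O:11][C@@H:3]1[CH:7]=[CH:2]2>>O=[C:9]=[O:11].C[c:10]1[cH:3][cH:7][cH:2][c:8](F)[c:1]1-c1ccccc1`. As drawn, from left to right, this step is a retro-Diels-Alder loss of carbon dioxide from the bicyclic adduct of a 2-pyrone and an alkyne.

Read the two sides against each other. Two bonds break: C8-C9 and C3-O11. That frees the bridge of C9 and O11 at both ends, so these two atoms leave with the carbonyl oxygen as carbon dioxide, and O11-C9 rises to a double bond. As drawn, no new bond joins two atoms that were apart. What stays behind is the ring of C8, C1, C10, C3, C7 and C2, with the fluorine on C8, the phenyl ring on C1, the methyl group on C10 and the hydrogen on C3.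

Conventions for everything below: what follows is electronic energy at B3LYP-D3(BJ)/def2-SVP in the gas phase wherever nothing else is named, with each barrier counted from the minimum at the reactant end of the path. For the bonds, the bond orders are of Wiberg's kind, in the IAO basis. The path has a single stage.

Watch C8-C9 and C3-O11 along the path: at 23% of the stretch of the path in which the bonds change the electronic energy at B3LYP-D3(BJ)/def2-SVP in the gas phase is 12.6 kcal/mol above the minimum at the reactant end of the path, with C8-C9 at 1.67 Å (bond order 0.74), C3-O11 at 1.81 Å (0.61).

Where does the transition state lie? The transition state comes at 35% of the stretch of the path in which the bonds change. How high does it stand? The calculation finds a barrier of 14.7 kcal/mol in electronic energy above the minimum at the reactant end of the path at B3LYP-D3(BJ)/def2-SVP in the gas phase. Beside it stands a barrier of 19.5 kcal/mol in electronic energy above the minimum at the reactant end of the path at ωB97M-V/def2-TZVP//B3LYP-D3(BJ)/def2-SVP in the gas phase.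

How far have the two breaking bonds come at that saddle point? The two breaking bonds have made 39% of their change in bond order at the transition state, on average: by that measure (under 40% early, over 60% late) it is early; where it lies on the way, in per cent of the stretch, is another measure.

Beyond the saddle point, the atoms to watch are still C8, C9, C3 and O11: at 50% of the stretch of the path in which the bonds change the electronic energy at B3LYP-D3(BJ)/def2-SVP in the gas phase is 11.3 kcal/mol above the minimum at the reactant end of the path, with C8-C9 at 1.89 Å (bond order 0.44), C3-O11 at 2.04 Å (0.26). The point at 50% of that stretch is not the path's end: its energy stands 64.8 kcal/mol above the minimum at the product end of the path. For the whole step, the calculation has a reaction energy in electronic energy between the minima at the two ends of the path at B3LYP-D3(BJ)/def2-SVP in the gas phase that comes to -53.5 kcal/mol.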